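In the reactant `C[C:4](O)([C-:1]=[NH2+:3])[CH2:6]C#N` the carbon C4 bears four substituents: a methyl group, a hydroxyl group, the methylene carbon C6 and the carbon C1. C6 in turn carries the cyano group. C1 is drawn with a negative formal charge and has only two neighbours, C4 and the nitrogen N3, to which it is doubly bonded. N3 holds two hydrogen atoms and the positive formal charge. The product `C/[C:4](O)=[C:1](\[NH2:3])[CH2:6]C#N` contains the same atoms in a different arrangement. The cyanomethyl group now stands on C1, C4 keeps its methyl and hydroxyl groups, and N3 is a neutral amino nitrogen.

Reading one structure against the other gives the bond changes. C6-C4 breaks and C6-C1 forms, so the cyanomethyl group moves from one carbon to its direct neighbour. C1-N3 drops to a single bond, and C4-C1 rises to a double bond. Both formal charges vanish in the process. At the saddle point the reacting atoms C1, C4 and C6 form a ring of three atoms.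

The saddle point and the minima on both sides were optimised at a single level, and every other level enters as a single point on those geometries. How high is the climb to this three-membered arrangement, and how much does the number move when the level is changed? A convention comes ahead of the energies: the level is B3LYP-D3(BJ)/def2-SVP in the gas phase and the energies are given in electronic energy, unless something else is named; a barrier is counted from the minimum at the reactant end of the path.

For the migration of C6, the calculation gives a barrier of 33.0 kcal/mol in electronic energy above the minimum at the reactant end of the path at B3LYP-D3(BJ)/def2-SVP in the gas phase. The same functional stripped of its dispersion correction yields a barrier of 33.2 kcal/mol in electronic energy above the minimum at the reactant end of the path at B3LYP/def2-SVP//B3LYP-D3(BJ)/def2-SVP in the gas phase. The other functional, with its own basis set, gives a barrier of 37.0 kcal/mol in electronic energy above the minimum at the reactant end of the path at ωB97M-V/def2-TZVP//B3LYP-D3(BJ)/def2-SVP in the gas phase.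

The energy set free between the two ends of the path is the next quantity. At the geometry's own level the calculation gives a reaction energy of -37.5 kcal/mol in electronic energy between the minima at the two ends of the path at B3LYP-D3(BJ)/def2-SVP in the gas phase. The uncorrected functional gives a reaction energy of -39.0 kcal/mol in electronic energy between the minima at the two ends of the path at B3LYP/def2-SVP//B3LYP-D3(BJ)/def2-SVP in the gas phase. From the third level comes a reaction energy of -34.3 kcal/mol in electronic energy between the minima at the two ends of the path at ωB97M-V/def2-TZVP//B3LYP-D3(BJ)/def2-SVP in the gas phase.

What remains are the shifts of the barrier. As for the correction term, at B3LYP-D3(BJ)/def2-SVP, in electronic energy, the D3(BJ) dispersion term moves the barrier, counted from the minimum at the reactant end of the path, by 0.3 kcal/mol, which counts as about the same. As for the change of functional and basis set, going from B3LYP-D3(BJ)/def2-SVP to ωB97M-V/def2-TZVP//B3LYP-D3(BJ)/def2-SVP, in electronic energy in the gas phase, raises the barrier, counted from the minimum at the reactant end of the path, by 4.0 kcal/mol.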